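Notes to self: groups before anything else. As drawn: `Fc1ccc([N:3]=[N+:5]=[N-:4])cc1.C[Se][CH:2]=[CH2:9]>>C[Se][C@@H:2]1[N:3](c2ccc(F)cc2)[N:5]=[N:4][CH2:9]1`. In the azide, N3 is the nitrogen bonded to the aromatic ring, and that ring carries fluorine para to it. N5 is the central nitrogen, and N4 stands at the end of the chain with nothing else attached. In the alkene partner, C2 is the carbon carrying selenium, and the selenium has a methyl group on it; C9 is the methylene end, with hydrogens alone. Reading the product: N3 is bonded to C2 and keeps the aromatic ring, N4 is bonded to C9, and C2 keeps the selenium group. Two new bonds: N3-C2 forms, N4-C9 forms. C2-C9 drops to a single bond, and N3-N5 drops to a single bond. The drawn product has a ring of five members: C2, N3, N5, N4 and C9.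

As drawn, from left to right, this step is a 1,3-dipolar cycloaddition of an azide to an alkene.

At the saddle point the reacting atoms form a ring of five atoms. That saddle point and the minima on both sides were optimised at B3LYP-D3(BJ)/def2-SVP in the gas phase; the other levels here are single points on those geometries. Open questions for later me: how high is the barrier at the geometry's own level, what is the reaction energy, what does each single-point level give for these two, and how far does each barrier shift?

The setting, unless another is named: electronic energy, B3LYP-D3(BJ)/def2-SVP, the gas phase, with a barrier measured from the separated molecules. For the climb from the two molecules, the calculation gives a 12.8 kcal/mol barrier above the separated molecules, in electronic energy at B3LYP-D3(BJ)/def2-SVP in the gas phase. Across the whole step, the computed figure is a -29.7 kcal/mol reaction energy between the separate, relaxed molecules of the two sides, in electronic energy at B3LYP-D3(BJ)/def2-SVP in the gas phase.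

Next up is M06-2X/6-31G(d), a single point on those geometries. The climb comes out as a 17.1 kcal/mol barrier above the separated molecules, in electronic energy at M06-2X/6-31G(d)//B3LYP-D3(BJ)/def2-SVP in the gas phase. The whole step comes to a -36.4 kcal/mol reaction energy between the separate, relaxed molecules of the two sides, in electronic energy at M06-2X/6-31G(d)//B3LYP-D3(BJ)/def2-SVP in the gas phase. Going from B3LYP-D3(BJ)/def2-SVP to M06-2X/6-31G(d)//B3LYP-D3(BJ)/def2-SVP, in electronic energy in the gas phase, raises the barrier, counted from the separated molecules, by 4.3 kcal/mol.

Then PBE0-D3(BJ)/def2-SVP, again a single point on those geometries. Here the climb comes out as a 13.0 kcal/mol barrier above the separated molecules, in electronic energy at PBE0-D3(BJ)/def2-SVP//B3LYP-D3(BJ)/def2-SVP in the gas phase. For the whole step there is a -36.9 kcal/mol reaction energy between the separate, relaxed molecules of the two sides, in electronic energy at PBE0-D3(BJ)/def2-SVP//B3LYP-D3(BJ)/def2-SVP in the gas phase. Going from B3LYP-D3(BJ)/def2-SVP to PBE0-D3(BJ)/def2-SVP//B3LYP-D3(BJ)/def2-SVP, in electronic energy in the gas phase, moves the barrier, counted from the separated molecules, by 0.2 kcal/mol: the two values count as about the same. Outside that comparison, ωB97M-V/def2-TZVP, which benchmarks usually find more accurate, gives this step a barrier of 19.8 kcal/mol and a reaction energy of -31.5 kcal/mol on the same geometries.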